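A: The first reaction is `O=[c:12]1[o:16][cH:7][c:13]([NH2:2])[nH:4]1>>[CH:7](=[C:13]=[NH:4])[NH2:2].O=[C:12]=[O:16]`, and the second reaction is `C[CH2:3][C@@H:6](C)[O:1][CH3:14]>>C/[CH:3]=[CH:6]/C.[H][H].[O:1]=[CH2:14]`. Each drawing has one molecule on the left of the arrow and separate molecules on the right.

B: Start with the ring that carries the amino group on C13, and take me round it.

A: It is a five-membered ring of C12, O16, C7, C13 and N4. C12 is a carbonyl carbon with its oxygen outside the ring, and it is bonded to both O16 and N4: a cyclic carbamate. C7 bears one hydrogen and is joined to C13 by a double bond. N4 bears one hydrogen too, and N2 is the nitrogen of the amino group on C13.

B: N2 stands on C13 on the left. Where is it on the right?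

A: On C7. N2-C7 is the new bond, and N2-C13 is lost: the amino group has moved from one ring carbon to its neighbour. In the same step the ring opens at two places, where C12-N4 breaks and C7-O16 breaks.

B: That leaves C12 with O16 and the carbonyl oxygen, and it leaves N4 on C13.

A: Yes. O16-C12 rises to a double bond, and C12 departs as carbon dioxide. C13-N4 rises to a double bond too. The ring's carbon-carbon double bond is still there at the end. C13 now stands between two double bonds, one to C7 and one to N4, in an open chain that has the amino group on C7. The ring itself is gone.

B: Count the bonds to hydrogen on the ring compound: one at C7, one at N4, two at N2, four in all. None of the six changing bonds ends on a hydrogen. Now trace the changing bonds from N2 through C7, O16, C12, N4 and C13.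

A: That path runs back to N2: the reacting atoms form a ring of six atoms at the saddle point, and every side of it is a bond that changes. All barriers here stand at ωB97M-V/def2-TZVP on geometries from B3LYP-D3(BJ)/def2-SVP in the gas phase; each barrier is counted from the minimum at the reactant end of the path. Zero-point and thermal terms come from a frequency calculation at B3LYP-D3(BJ)/def2-SVP, at 298.15 K. The first reaction's barrier in kcal/mol: electronic energy 75.4; with zero-point energy 70.7; enthalpy 71.7; free energy (harmonic, 1 atm) 68.9; free energy (low modes after Grimme, 1 M) 69.3.

B: Turn to the second drawing and the methoxy group on O1.

A: The reactant is an open-chain ether. O1 joins C14, the carbon of the methoxy group, to C6, a stereocentre that bears a methyl group and one hydrogen. C3 is the methylene carbon bonded to C6; it bears a terminal methyl group and two hydrogens, one of them H3. H14 is one of the three hydrogens on C14.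

B: What becomes of H3 on C3 and H14 on C14?

A: Both leave their carbons: C3-H3 breaks, C14-H14 breaks, and H3-H14 forms, which gives a hydrogen molecule. C6-O1 breaks in the same step and parts the ether at its oxygen. C3-C6 rises to a double bond, and the four-carbon chain ends as a trans alkene, with the stereocentre at C6 gone. O1-C14 rises to a double bond, and the methoxy group ends as formaldehyde.

B: Trace that set of bonds from H3 through C3, C6, O1, C14 and H14.

A: It runs back to H3: here too the reacting atoms form a ring of six atoms at the saddle point, and two of its corners are hydrogens.

B: Count the bonds to hydrogen on the ether: three on C14, one on C6, three on the methyl group at C6, two on C3, three on the methyl group at C3, twelve in all. Two of them, C3-H3 and C14-H14, are bonds that break.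

A: The barrier of the second reaction, kind by kind, in kcal/mol: 79.3 (electronic energy), 71.8 (with zero-point energy), 72.0 (enthalpy), 71.5 (free energy, harmonic, 1 atm), 71.5 (free energy, low modes after Grimme, 1 M).

B: Lay the carbonyl group of the ring next to the methoxy group of the ether and read the two drawings across.

A: In each drawing one bond forms, three bonds break and two bonds rise to a double bond, around a cycle of six reacting atoms. The right sides differ: the ring compound ends as two molecules and the ether as three. The new bond joins nitrogen to carbon in the first reaction and hydrogen to hydrogen in the second. The ring compound has seven heavy atoms, two of them nitrogens and two oxygens; the ether has six, five carbons and one oxygen. The first reaction starts from a ring and the second from an open chain, and both end with a carbon-oxygen double bond in a molecule that departs. Each left side is a single molecule. A move of the standard state from 1 atm to 1 M changes neither free-energy barrier: one species goes in and one saddle point comes out in each reaction. What is left of the last step once the standard state is set aside, +0.4 in the first reaction and 0.0 kcal/mol in the second, is the low modes' treatment after Grimme.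

B: Put the shifted amino group beside the two hydrogens that leave the ether.

A: With the ring and the open-chain ether side by side, in the second reaction a hydrogen is among the atoms whose bonds form or break, in the first reaction none is; both start from one molecule and end as more than one; the two are paired because their electronic barriers lie within 5.0 kcal/mol, their heavy atoms within three, they share no molecule and are not of one class. In electronic energy the second reaction's barrier is the higher by 3.9 kcal/mol, in free energy (low modes after Grimme, 1 M) by 2.2 kcal/mol: the gap has shrunk by 1.7 kcal/mol. Zero-point energy gives +2.8, the step to enthalpy +0.8, the step to free energy -2.3 and the last step +0.4 kcal/mol to the first reaction's barrier less the second's: in sum +1.7 kcal/mol, from -3.9 kcal/mol in electronic energy to -2.2 kcal/mol in free energy (low modes after Grimme, 1 M); a plus raises the first reaction's barrier against the second's. The largest of the four parts is that of zero-point energy; among pairs of this kind (a hydrogen at the changing bonds in one reaction alone; both from one molecule to more than one) drawn as this one is, computed alike, in which one step leads at all, it is that step in 81 of every 100; what zero-point energy gives, the step to free energy takes back in part. Adding zero-point energy moves the second reaction's barrier by -7.5 and the first reaction's by -4.7 kcal/mol: the second reaction's step is the lower by 2.8 kcal/mol.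

B: C14-H14 sits on the methyl group that is bonded to O1, on the other side of the oxygen from C6.

A: Counted on the optimised structures, above 2,500 cm-1 the first reaction has four modes in the reactant and four at the saddle point, the second twelve and ten; in both the first count equals the number of bonds to hydrogen atoms; in the second reaction two bonds to hydrogen break, C3-H3 and C14-H14, and two such modes are missing at the saddle point; in the first reaction none breaks and none is missing. Between the stretches of the bonds to hydrogen and everything else, of the two zero-point steps the modes above 2,500 cm-1 give -0.5 in the first reaction and -8.8 kcal/mol in the second, 8.3 kcal/mol apart, the lower in the second reaction; all other modes together give -4.2 in the first and +1.3 kcal/mol in the second.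

B: For the ring with its amino group and the ether with its methoxy group, as in 82 of 100 pairs of this kind, the reaction with a hydrogen among the atoms whose bonds form or break has the lower zero-point step; this share is counted over all pairs of the kind, and asks only which zero-point step is the lower.

A: The modes above 2,500 cm-1 are the stretches of the bonds to hydrogen; in the second reaction the two bonds to hydrogen that break have no such stretch at the saddle point, and these stretches' zero-point energy comes off the barrier; of the 8.3 kcal/mol that the modes above 2,500 cm-1 put between the two zero-point steps, all other modes together take back 5.5 kcal/mol.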